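The forecaster could see the structures, the bonds that change, the level and the medium. It could see no energy, no length and no charge from the calculation. The drawing it worked from is this: `CC(C)c1cccc[n:1]1.N#C[CH2:8][Br:6]>>CC(C)c1cccc[n+:1]1[CH2:8]C#N.[Br-:6]`. As drawn, from left to right, this step is a Menshutkin-type alkylation of an azine at nitrogen by an alkyl halide. Partner A is `CC(C)c1cccc[n:1]1`, which bears N1, and partner B is `N#C[CH2:8][Br:6]`, which bears Br6 and C8.

On the drawing, N1 sits in the ring, right beside the ring carbon that carries the isopropyl group. C8 is a methylene carbon with the cyano group on one side and Br6 on the other. N1-C8 forms and C8-Br6 breaks, so two neutral molecules end up as a cation and a bromide anion.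

The forecaster pictured N1 coming in at the back of C8 while the bond to Br6 stretched and let go. It reasoned that charge would appear along the path, and that the polar medium would help the saddle point against the separated molecules. The forecaster expected the cyano group on C8 to lower the barrier and to loosen the transition state. The forecaster thought the isopropyl group beside N1 would stand in the way of the attack. That group should raise the barrier and should keep the forming bond somewhat stretched at the saddle point. The forecaster judged the barrier by balancing these two pulls. It judged the two distances the same way, with both groups in mind. It reasoned that the bond orders of the breaking and forming bonds would be roughly balanced, and that the transition state would be central.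

Now to the calculation, and to the shape of the path. The path runs in one stage. The optimised saddle point shows a single imaginary frequency of 467i cm-1 and an angle N1-C8-Br6 of 174° at the transition state. Of the stretching of the two forming and breaking bonds in the imaginary mode, N1-C8 makes up 52%, and of the stretching of the two forming and breaking bonds in the imaginary mode, C8-Br6 makes up 48%.

For the forming bond, the path holds an N1-C8 distance of 1.48 Å at the product end of the path and an N1-C8 distance of 2.15 Å at the transition state. The forecast of 2.15 Å for N1-C8 came out exactly right, which counts as a hit. For the breaking bond, the optimised structures give a C8-Br6 distance of 1.98 Å at the reactant end of the path and a C8-Br6 distance of 2.43 Å at the transition state. The forecast of 2.45 Å for C8-Br6 came out 0.02 Å too long, which counts as a hit.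

On to the bonding itself: bond orders are Wiberg bond orders in the IAO basis and charges are IAO charges, at B3LYP-D3(BJ)/ma-def2-SVP (with p functions on hydrogen). The structure at the top of the path carries an N1-C8 bond order of 0.33 at the transition state and a C8-Br6 bond order of 0.50. These two bond orders are less evenly balanced than the forecaster expected. N1-C8 stands at 34% of its change in bond order, and C8-Br6 stands at 49% of its change in bond order. On average the two forming and breaking bonds stand at 41% of their change in bond order, and the calculation adds a synchronicity of 0.81 at the transition state. The blind forecast that the transition state would be central holds: this is a central transition state.

Then the electrons. Br6 starts with a charge of -0.05 e on Br6 at the reactant end of the path and has a charge of -0.51 e on Br6 at the transition state. N1 shows a charge of -0.32 e on N1 at the reactant end of the path and a charge of -0.18 e on N1 at the transition state. Counted over whole molecules, partner A has given up 0.34 e of charge at the transition state, and partner B has taken up 0.34 e of charge at the transition state.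

Energies come next. Unless something else is named, an energy here is an electronic energy at ωB97M-V/def2-TZVP on geometries from B3LYP-D3(BJ)/ma-def2-SVP (with p functions on hydrogen) in a conductor-like polarizable continuum model of acetonitrile, and a barrier is counted from the separated molecules; the geometries were optimised in that medium too. Across the two sides of the arrow, the calculation arrives at a reaction energy in electronic energy between the separate, relaxed molecules of the two sides at ωB97M-V/def2-TZVP//B3LYP-D3(BJ)/ma-def2-SVP (with p functions on hydrogen) in a conductor-like polarizable continuum model of acetonitrile that comes to -12.5 kcal/mol.

Then the cost of getting each partner into shape. The electronic distortion energy of partner A at B3LYP-D3(BJ)/ma-def2-SVP (with p functions on hydrogen) in a conductor-like polarizable continuum model of acetonitrile, 0.7 kcal/mol, is smaller than that of partner B, 21.9 kcal/mol. With both partners in place, the calculation finds an electronic interaction energy of -13.7 kcal/mol between the two distorted partners at the transition state at B3LYP-D3(BJ)/ma-def2-SVP (with p functions on hydrogen) in a conductor-like polarizable continuum model of acetonitrile.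

Next, the medium. Going from the gas phase to a conductor-like polarizable continuum model of acetonitrile at B3LYP-D3(BJ)/ma-def2-SVP (with p functions on hydrogen), both on the geometries optimised in a conductor-like polarizable continuum model of acetonitrile, in electronic energy, lowers the barrier, counted from the separated molecules, by 6.0 kcal/mol.

The remaining question is how high the step climbs. Keeping the structures of the saddle point and of the minima on both sides as B3LYP-D3(BJ)/ma-def2-SVP (with p functions on hydrogen) gave them, the barrier in electronic energy above the separated molecules in a conductor-like polarizable continuum model of acetonitrile is 9.0 kcal/mol at B3LYP-D3(BJ)/ma-def2-SVP (with p functions on hydrogen), 10.2 kcal/mol at B3LYP-D3(BJ)/def2-TZVP, 17.2 kcal/mol at M06-2X/def2-TZVP, 17.4 kcal/mol at ωB97X-D/def2-TZVP and 17.5 kcal/mol at ωB97M-V/def2-TZVP. The blind forecast of 20.0 kcal/mol for the barrier in electronic energy above the separated molecules at ωB97M-V/def2-TZVP//B3LYP-D3(BJ)/ma-def2-SVP (with p functions on hydrogen) in a conductor-like polarizable continuum model of acetonitrile came out 2.5 kcal/mol too high.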